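`C[O:5][CH2:8][CH2:7]C`

What becomes of C7-H8, C8-H8 and C7-C8, the bonds that have to be made and broken in `C[O:5][CH2:8][CH2:7]C>>C[O+:5]=[CH-:8].C[CH3:7]`? By its class are meant the steps of two public data sets, computed anew, that share its pattern of bonds formed, broken and changed in order between the same elements.

C7-H8 is the bond you make; C8-H8 and C7-C8 are the two you break. Now look at the reactant, `C[CH2:7][CH2:8][O:5]C`, which is methyl propyl ether. Read it outward from the oxygen: O5 carries a methyl group on one side and the propyl chain on the other. What sits at the reacting atoms? C8 is the chain carbon bound to O5, and it bears two hydrogens, H8 and a second one. C7 is the neighbouring chain carbon, a methylene carbon with two hydrogens of its own, and it carries the terminal methyl group. H8 and C7 are therefore both attached to C8. Where does H8 end up? C8-H8 breaks, C7-H8 forms and C7-C8 breaks, all in the same step. C7 keeps its two hydrogens and its methyl group and takes H8 as a third hydrogen, and the fragment that departs is ethane, `C[CH3:7]`. What remains is `[CH-:8]=[O+:5]C`. C8-O5 rises to a double bond, and C8 now bears one hydrogen and a formal negative charge, while O5 bears a formal positive charge. And the methyl group on O5? None of its bonds is among those that change. What do the reacting atoms look like at the saddle point? There, three of the four named atoms, H8, C7 and C8, form a ring, and C8-O5 lies outside it.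

Barriers from the minimum at the reactant end of the path, in electronic energy, in the gas phase, on geometries optimised at B3LYP-D3(BJ)/def2-SVP. This step's barrier reads 82.3 kcal/mol at B3LYP/def2-SVP and 82.6 kcal/mol at B3LYP-D3(BJ)/def2-SVP, a move by +0.3 kcal/mol. Among the 223 steps of its class computed alike the median move is -0.3 kcal/mol; between -0.6 kcal/mol and +0.2 kcal/mol lie eight of ten: this step lies over the upper end of that span. The class's median move, -0.3 kcal/mol, is small: what counts on a next step of this class computed alike is the allowance: the barrier at B3LYP/def2-SVP with the median added came within 0.5 kcal/mol of the barrier at B3LYP-D3(BJ)/def2-SVP in eight of ten or more of these steps. This step's own sum, 82.0 kcal/mol, misses its barrier at B3LYP-D3(BJ)/def2-SVP by 0.6 kcal/mol: more than the allowance; with nothing added the two barriers lie 0.3 kcal/mol apart; this step is itself among the 223 steps counted.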